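`[CH:9]#[N+:4][NH-:7].CC(C)O[CH:6]=[C:8](C)C>>CC(C)O[C@@H:6]1[CH:9]=[N:4][NH:7][C:8]1(C)C`

`[CH:9]#[N+:4][NH-:7].CCOC(=O)[CH:6]=[C:8](C)C>>CCOC(=O)[C@@H:6]1[CH:9]=[N:4][NH:7][C:8]1(C)C`

Each of the two reactions drawn here, read from left to right, is a 1,3-dipolar cycloaddition of a nitrile imine to an alkene.

One group is changed between the two drawings: the isopropoxy member carries an isopropoxy group on C6, and the ethoxycarbonyl member carries an ethoxycarbonyl group on that atom. C6 is a reacting atom, and the changed group sits directly on it. In the isopropoxy member the oxygen of the group is bonded to C6; in the ethoxycarbonyl member the carbonyl carbon is. The rest of the drawing is shared. The nitrile imine is a chain of three atoms, C9, N4 and N7: C9 carries one hydrogen, N4 the formal plus charge, and N7 one hydrogen and the formal minus charge. The alkene has its double bond between C6 and C8; C6 also holds one hydrogen, and C8 holds two methyl groups. In both reactions two bonds form, C9-C6 and N7-C8. As drawn, no bond breaks. C6-C8 drops to a single bond, and C9-N4 goes from triple to double. Each product is a ring of five atoms, in the sequence C6, C9, N4, N7, C8, with a hydrogen on N7 and with C6 now a stereocentre.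

One set of geometries, from B3LYP-D3(BJ)/def2-SVP, serves both levels; gaps of 1.0 kcal/mol or less are left uncalled; for either member a barrier is the height above the separated molecules; electronic energy and the gas phase apply to every barrier here.

For the isopropoxy member the barrier at B3LYP-D3(BJ)/def2-SVP is 8.5 kcal/mol, for the ethoxycarbonyl member it is 3.6 kcal/mol; between the two lies a gap of 4.9 kcal/mol, the ethoxycarbonyl member being the lower.

The isopropoxy member comes to a barrier of 12.5 kcal/mol at ωB97M-V/def2-TZVP, the ethoxycarbonyl member to one of 6.7 kcal/mol: the ethoxycarbonyl member has the lower barrier, by 5.8 kcal/mol.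

From B3LYP-D3(BJ)/def2-SVP to ωB97M-V/def2-TZVP the isopropoxy member's barrier moves by +4.0 kcal/mol and the ethoxycarbonyl member's by +3.1 kcal/mol; with its sign, as the ethoxycarbonyl member's barrier less the isopropoxy member's, the gap reads -4.9 kcal/mol and then -5.8 kcal/mol: a move of 0.9 kcal/mol.

With 51 pairs of 66 reactions of this class counted, a single barrier moves by a median of 3.7 kcal/mol, the gap of a pair by a median of 0.2 kcal/mol, signs left aside; eight of ten gaps stay within 0.6 kcal/mol; taken over the 34 pairs whose gap is called at B3LYP-D3(BJ)/def2-SVP: the same order at ωB97M-V/def2-TZVP in 33, the other order in none, too close to call in 1; the class's count takes in this pair too.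

Where a further pair of the class comes in, the gap at B3LYP-D3(BJ)/def2-SVP carries over to ωB97M-V/def2-TZVP as it is, within 0.6 kcal/mol in eight cases of ten; against a gap's 0.2 kcal/mol, a barrier's own median move is 3.7 kcal/mol: twice as much or more; how true either level is lies outside these numbers.

With 0.9 kcal/mol, the move of this pair's gap lies beyond the allowance of 0.6 kcal/mol; the order of the two holds, with the ethoxycarbonyl member the lower at B3LYP-D3(BJ)/def2-SVP as at ωB97M-V/def2-TZVP.

How often such an estimate holds was counted on some computed cases of the class; for further cases it may hold less often.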